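Let us put on the board what the forecaster could see, and what not. It saw the two drawn structures, the product, the list of bonds that change, the method and the question. It saw no number from the calculation. We begin where it began, with the molecules: partner A is `[O-:9][N+:1]#[C:8]Br`, which bears N1, C8 and O9, and partner B is `CO/[CH:4]=[CH:3]/C=O`, which bears C3 and C4.

Here is the whole step with its labels: `Br[C:8]#[N+:1][O-:9].CO/[CH:4]=[CH:3]/C=O>>CO[C@H:4]1[C:8](Br)=[N:1][O:9][C@@H:3]1C=O`. In partner A a bromine sits on C8, C8 is drawn with a triple bond to N1, and N1 carries the formal positive charge while O9 carries the formal negative one. In partner B a methoxy group stands on C4 and a formyl group on C3, with the double bond between these two carbons. In the product C8 is joined to C4 and O9 to C3, so a ring has closed. In it C8-N1 drops to a double bond. Likewise C4-C3 drops to a single bond. At the saddle point the reacting atoms make a ring of five, and the path we look at is the one with the formyl group s-cis to the reacting double bond.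

Now the reasoning from the structures alone. The forecaster reasoned that the methoxy group would push electron density through the double bond toward the carbon that bears the formyl group. It thought that the methoxy-bearing carbon should therefore be the positive end of the alkene. The forecaster pictured the other molecule as polarised the opposite way (mistakenly, since in this pairing ends of like polarity meet), with its brominated carbon rightly expected to be the electrophilic end and its oxygen the nucleophilic end. The forecaster argued that donation from the alkene into the empty orbital at that carbon should be the main interaction. From this it expected a tighter carbon-carbon contact and a more open carbon-oxygen contact at the saddle point. For the height, the forecaster assumed that the s-cis arrangement would keep the formyl group conjugated and would allow a helpful contact with the other molecule. It reasoned that counting from the preformed complex should spare part of the cost of bringing the two together, so the climb should be at the gentle end for such a pair. With both new contacts still expected to be long, the forecaster concluded that the saddle point should come early.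

So much for the chalk; now we turn to the optimised saddle point, and we take the geometry before anything else. On the carbon-carbon side, the structure has C8-C4 at 2.11 Å at the transition state. Set against that distance, the forecast of 2.17 Å for C8-C4 is 0.06 Å longer than the calculated value and counts as a hit. On the oxygen side we find O9-C3 at 2.36 Å. The forecast of 2.45 Å for O9-C3 is 0.09 Å longer than the calculated value and counts as a hit. For scale, the finished ring has C8-C4 at 1.52 Å at the product end of the path and O9-C3 at 1.44 Å.

Next we ask how much bonding these distances carry, and we need one convention for that: by bond order is meant the Wiberg bond order in the IAO basis, by charge the IAO charge, at B3LYP-D3(BJ)/def2-SVP. Bond by bond, C8-C4 has made 36% of its change in bond order at the transition state, and O9-C3 has made 22% of its change in bond order. Averaged over the pair, the two forming bonds have made 29% of their change in bond order on average. On where the saddle point lies along the way, the blind forecast that the transition state would be early holds: the saddle point is early.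

The energy remains, and here too we fix the terms once: what follows is free energy (low modes after Grimme, 1 M) at ωB97M-V/def2-TZVP on geometries from B3LYP-D3(BJ)/def2-SVP in the gas phase wherever nothing else is named, with each barrier counted from the complex of the two partners. From the two ends of the path the calculation gives a reaction energy in free energy (low modes after Grimme, 1 M) between the minima at the two ends of the path at ωB97M-V/def2-TZVP//B3LYP-D3(BJ)/def2-SVP in the gas phase that comes to -37.0 kcal/mol. For the climb itself we get a barrier in free energy (low modes after Grimme, 1 M) above the complex of the two partners at ωB97M-V/def2-TZVP//B3LYP-D3(BJ)/def2-SVP in the gas phase that comes to 19.8 kcal/mol. Beside this number, the blind forecast of 16.5 kcal/mol for the barrier in free energy (low modes after Grimme, 1 M) above the complex of the two partners at ωB97M-V/def2-TZVP//B3LYP-D3(BJ)/def2-SVP in the gas phase lies 3.3 kcal/mol under the calculated value.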